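Which bonds change in the step `COc1ccc(-c2cc3c(=O)[cH:3][c:5]([O:6][CH2:7][CH:4]=[CH2:1])oc3cc2SCc2ccncc2)cc1>>COc1ccc(-c2cc3c(cc2SCc2ccncc2)O[C:5](=[O:6])[C@@H:3]([CH2:1][CH:4]=[CH2:7])C3=O)cc1`, and how high is its barrier?

C1-C3 has to form and C7-O6 has to break. Read left to right, the step is the Claisen rearrangement of an allyl aryl ether. In the reactant, O6 sits on C5, a ring carbon that also carries the ring oxygen. The allyl group is attached by C7 to O6, with C4 between C7 and the methylene end C1. C3 is the ring carbon next to C5; it bears one hydrogen, and its other neighbour is the ketone carbon. In the product, C1 is bonded to C3, C4 lies between C1 and C7, and C7 is the new methylene end. C5 holds O6 as the carbonyl oxygen of a ring ester. The drawn structures ask for four further changes: C5-C3 becomes a single bond, O6-C5 rises to a double bond, C4-C7 rises to a double bond, and C1-C4 turns into a single bond. The methoxyphenyl group and the sulfur-linked pyridylmethyl group stand on the fused benzene ring, which holds none of the reacting atoms.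

Here the Wiberg bond orders stem from GFN2-xTB. How long are C1-C3 and C7-O6 at the transition state, and how far has each of these bonds changed there? What is the barrier, and where does the step finish?

For the bond that breaks, the computation finds a C7-O6 length of 1.45 Å at the reactant end. The saddle point shows lengths of 2.32 Å for C1-C3 and 1.95 Å for C7-O6 at the saddle. The new bond appears as C1-C3 at 1.56 Å at the path's product end.

The bonds that form and break carry a bond order of 0.27 for C1-C3 at the saddle and a bond order of 0.39 for C7-O6. Around C5, the computed structure has a bond order of 1.34 for C5-C3 and a bond order of 1.41 for O6-C5. In the allyl chain, it has a bond order of 1.38 for C4-C7 and a bond order of 1.57 for C1-C4.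

Now the energies. The energies and geometries were computed with OrbMol v2, which is a neural network potential. For what comes next, values are gas-phase electronic energy, counted from the reactant-side minimum, except where stated. The step needs a barrier of 25.1 kcal/mol. It closes with a reaction energy of -17.3 kcal/mol, from one end of the path to the other. The path started from one initial conformer. The potential imitates ωB97M-V with def2-TZVPD. The energy of the saddle point was lowered by three tenths of a kcal/mol, a correction fitted to DFT on like steps.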